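`O=C1CC[N+:8](=[CH2:3])[N-:5]1.CN(C)C(=O)[CH:7]=[CH2:6]>>CN(C)C(=O)[C@@H:7]1[CH2:3][N:8]2CCC(=O)[N:5]2[CH2:6]1`

`O=C1CC[N+:8](=[CH2:3])[N-:5]1.CC(=O)N(C)[CH:7]=[CH2:6]>>CC(=O)N(C)[C@@H:7]1[CH2:3][N:8]2CCC(=O)[N:5]2[CH2:6]1`

The pair shown is made of two reactions of a single class: each time, from left to right as drawn, a 1,3-dipolar cycloaddition of an azomethine imine to an alkene.

One group separates the two reactions: the substituent on C7. In the dimethylcarbamoyl member, C7 carries a dimethylcarbamoyl group, attached through its carbonyl carbon; in the acetyl(methyl)amino member, it carries an acetyl(methyl)amino group, attached through its nitrogen. The left-hand side of each reaction has two molecules. One, common to both members, is a five-membered ring of a carbonyl carbon, two methylene carbons and the adjacent nitrogens N5 and N8; N5 bears a formal negative charge, while N8 bears a formal positive charge and is doubly bonded to the exocyclic methylene carbon C3. The other is an alkene with C6 as its terminal methylene carbon and C7 as its substituted carbon. The right-hand side of each reaction is a single uncharged molecule with two five-membered rings that share N5 and N8. The new ring runs through C3, C7, C6, N5 and N8. Two bonds form, C3-C7 and N5-C6. C3-N8 drops to a single bond, C7-C6 drops to a single bond, and the formal charges on N5 and N8 are gone. The changed group sits on C7, an atom whose bonds change: on an alkene carbon on the left-hand side and on a carbon of the new ring on the right-hand side.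

The level B3LYP-D3(BJ)/def2-SVP and electronic energy are common to the four reaction energies; lower means more negative or less positive, and a lower member is named only where the two differ by more than 1.0 kcal/mol; both reaction energies are defined alike: the difference between the separate, relaxed molecules of the two sides, with the left-hand side subtracted; the same structures, those optimised in the gas phase, are used in both media. The dimethylcarbamoyl member's reaction energy in the gas phase amounts to -42.5 kcal/mol, the acetyl(methyl)amino member's to -35.8 kcal/mol, so that the dimethylcarbamoyl member lies 6.7 kcal/mol lower. In a conductor-like polarizable continuum model of acetonitrile the reaction energy of the dimethylcarbamoyl member is -35.7 kcal/mol and that of the acetyl(methyl)amino member -30.2 kcal/mol; the two differ by 5.5 kcal/mol, with the dimethylcarbamoyl member the lower. The difference, the acetyl(methyl)amino member's reaction energy less the dimethylcarbamoyl member's, is what a formal exchange would cost or give: the acetyl(methyl)amino member's reaction forwards together with the dimethylcarbamoyl member's backwards. From the gas phase to the conductor-like model of acetonitrile, +6.8 kcal/mol is the shift of the dimethylcarbamoyl member's reaction energy and +5.6 kcal/mol that of the acetyl(methyl)amino member's; the difference between the two changes by 1.2 kcal/mol, from +6.7 kcal/mol to +5.5 kcal/mol. The count for this class covers 288 pairs built from 303 reactions: the median shift of a reaction energy is 5.5 kcal/mol in size, the median change of a difference 0.8 kcal/mol; eight in ten differences change by 1.6 kcal/mol or less; 200 pairs can be ranked in the gas phase, and in the conductor-like model of acetonitrile the ranking is unchanged in 165, reversed in 3 and lost, as too close, in 32; this pair is one of the pairs counted for the class. Given a further pair from this class, carry the difference in the gas phase over unchanged; eight times out of ten the difference in the conductor-like model of acetonitrile lies within 1.6 kcal/mol of that; the lower member stays the lower in 165 of 200 pairs that can be ranked; a difference changes by 0.8 kcal/mol in the median, a reaction energy on its own shifts by 5.5 kcal/mol: at least twice as much; agreement between the two settings is counted; the accuracy of the continuum model is a separate matter. The rule, applied to this pair, misses by 1.2 kcal/mol, within the 1.6 kcal/mol allowed; the dimethylcarbamoyl member stays the lower member, in the gas phase and in the conductor-like model of acetonitrile.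

How often such an estimate holds was counted on some computed cases of the class; for further cases it may hold less often.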